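The bonds to be made can be read off the drawn step, `C1CC1/[CH:9]=[CH:1]/[CH:8]=[CH2:3].NC(=O)[CH:7]=[CH2:6]>>NC(=O)[C@H:7]1[CH2:3][CH:8]=[CH:1][C@@H:9](C2CC2)[CH2:6]1`. C3-C7 forms at one end of the diene and C9-C6 at the other, and a ring of six carbons closes. C8-C1 rises to a double bond. C3-C8 drops to a single bond, C1-C9 drops to a single bond, and C7-C6 drops to a single bond. The cyclopropyl group stays on C9 and the carbamoyl group stays on C7.

As drawn, from left to right, this step is a Diels-Alder reaction.

On which structures do the energies stand? The saddle point and the minima on both sides were optimised at B3LYP-D3(BJ)/def2-SVP, and every other level here is a single point on those structures. At the saddle point the reacting atoms form a ring of six atoms, in the endo shape, with the carbonyl of the carbamoyl group s-cis to the reacting C7-C6 double bond.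

That leaves the open questions. How high is the barrier on these structures at each level, how far apart are the numbers, and what reaction energy does each level give? The level is B3LYP-D3(BJ)/def2-SVP in the gas phase, the energies are given in electronic energy and a barrier is counted from the separated molecules, unless something else is named.

How far does the barrier shift from the number at the geometry's own level? To begin with, going from B3LYP-D3(BJ)/def2-SVP to B3LYP/6-31G(d)//B3LYP-D3(BJ)/def2-SVP, in electronic energy in the gas phase, raises the barrier, counted from the separated molecules, by 10.9 kcal/mol. Next in line, going from B3LYP-D3(BJ)/def2-SVP to M06-2X/6-31G(d)//B3LYP-D3(BJ)/def2-SVP, in electronic energy in the gas phase, raises the barrier, counted from the separated molecules, by 2.0 kcal/mol. For the third of these single points, going from B3LYP-D3(BJ)/def2-SVP to ωB97X-D/6-311+G(d,p)//B3LYP-D3(BJ)/def2-SVP, in electronic energy in the gas phase, raises the barrier, counted from the separated molecules, by 5.9 kcal/mol.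

What, then, are the barriers themselves, taken in the same order, with the geometry's own level at the head and one further level in the row? One set of structures, the saddle point and the minima on both sides as optimised at B3LYP-D3(BJ)/def2-SVP, gives a barrier in electronic energy above the separated molecules in the gas phase of 12.2 kcal/mol at B3LYP-D3(BJ)/def2-SVP, 23.1 kcal/mol at B3LYP/6-31G(d), 14.2 kcal/mol at M06-2X/6-31G(d), 13.2 kcal/mol at PBE0-D3(BJ)/def2-TZVP and 18.1 kcal/mol at ωB97X-D/6-311+G(d,p).

The last question concerns the two ends of the step: how far apart do reactants and product lie at each level?

The calculation arrives at a -42.8 kcal/mol reaction energy between the separate, relaxed molecules of the two sides, in electronic energy at B3LYP-D3(BJ)/def2-SVP in the gas phase. The next single point brings a -34.0 kcal/mol reaction energy between the separate, relaxed molecules of the two sides, in electronic energy at B3LYP/6-31G(d)//B3LYP-D3(BJ)/def2-SVP in the gas phase. Then comes a -48.9 kcal/mol reaction energy between the separate, relaxed molecules of the two sides, in electronic energy at M06-2X/6-31G(d)//B3LYP-D3(BJ)/def2-SVP in the gas phase. After it stands a -47.0 kcal/mol reaction energy between the separate, relaxed molecules of the two sides, in electronic energy at PBE0-D3(BJ)/def2-TZVP//B3LYP-D3(BJ)/def2-SVP in the gas phase. The row closes with a -46.0 kcal/mol reaction energy between the separate, relaxed molecules of the two sides, in electronic energy at ωB97X-D/6-311+G(d,p)//B3LYP-D3(BJ)/def2-SVP in the gas phase.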